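A: The reaction as drawn is `CC[S@:6](=[O:1])[S:9][CH:2]1CCCC1>>CC[S:6][OH:1].C1CC[C:2](=[S:9])C1`. On the left, S6 carries an ethyl group and O1, drawn with a double bond, and S9 links S6 to C2. C2 is a carbon of a five-membered ring, and it bears H2.

B: What stands on the right?

A: Two molecules. In one, S6 keeps its ethyl group and is bound to O1, which carries the former H2. In the other, C2 stays in its five-membered ring and is joined to S9 by a double bond.

B: Which bonds change, then?

A: H2-O1 forms, and H2-C2 and S9-S6 break. C2-S9 rises to a double bond, and S6-O1 drops to a single bond.

A: As drawn, from left to right, this step is a syn elimination of a thiosulfinate over five centres, giving a thiocarbonyl compound and a sulfenic acid.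

B: What do the reacting atoms make at the saddle point?

A: They form a ring of five atoms: O1, S6, S9, C2 and H2. The saddle point and the minima on both sides were optimised at B3LYP-D3(BJ)/def2-SVP, and every other level here is a single point on those structures.

B: Then three questions are open. How high is the barrier? How far does that number differ from level to level? And what is the reaction energy?

A: The level is B3LYP-D3(BJ)/def2-SVP in the gas phase, the energies are given in electronic energy and a barrier is counted from the reactant at its lowest located minimum, unless something else is named.

B: What happens to the barrier at B3LYP-D3(BJ)/def2-TZVP?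

A: Going from B3LYP-D3(BJ)/def2-SVP to B3LYP-D3(BJ)/def2-TZVP//B3LYP-D3(BJ)/def2-SVP, in electronic energy in the gas phase, raises the barrier, counted from the reactant at its lowest located minimum, by 8.3 kcal/mol.

B: And at M06-2X/6-311+G(d,p)?

A: Going from B3LYP-D3(BJ)/def2-SVP to M06-2X/6-311+G(d,p)//B3LYP-D3(BJ)/def2-SVP, in electronic energy in the gas phase, raises the barrier, counted from the reactant at its lowest located minimum, by 4.3 kcal/mol.

B: Now the barriers themselves, level by level.

A: One set of structures, the saddle point and the minima on both sides as optimised at B3LYP-D3(BJ)/def2-SVP, gives a barrier in electronic energy above the reactant at its lowest located minimum in the gas phase of 16.4 kcal/mol at B3LYP-D3(BJ)/def2-SVP, 24.7 kcal/mol at B3LYP-D3(BJ)/def2-TZVP and 20.7 kcal/mol at M06-2X/6-311+G(d,p).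

B: Now the two ends of the step: `CC[S@](=O)SC1CCCC1` on one side, `CCSO` and `S=C1CCCC1` on the other. What separates them?

A: The calculation has a reaction energy that comes to 10.8 kcal/mol between the separate, relaxed molecules of the two sides, in electronic energy at B3LYP-D3(BJ)/def2-SVP in the gas phase. Next comes a reaction energy that comes to 17.9 kcal/mol between the separate, relaxed molecules of the two sides, in electronic energy at B3LYP-D3(BJ)/def2-TZVP//B3LYP-D3(BJ)/def2-SVP in the gas phase. The last of the three entries is a reaction energy that comes to 4.8 kcal/mol between the separate, relaxed molecules of the two sides, in electronic energy at M06-2X/6-311+G(d,p)//B3LYP-D3(BJ)/def2-SVP in the gas phase. Outside that comparison, ωB97M-V/def2-TZVP, which benchmarks usually find more accurate, gives this step a barrier of 28.7 kcal/mol and a reaction energy of +16.0 kcal/mol on the same geometries.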